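What happens to this four-membered ring when it opens, and how high is the barrier?

Let us take the reaction as drawn, with each reacting carbon labelled: `CO[C:9]1=[C:1](OC)[C@@H:5](OC(C)=O)[C:3]1=O>>CO[C:9](/[C:1](OC)=[CH:5]/OC(C)=O)=[C:3]=O`. As drawn, from left to right, this step is an electrocyclic ring opening of a cyclobutenone to a vinylketene.

Begin with what sits on the ring of the reactant, which is made of four carbon atoms. C9 and C1 are the two alkene carbons, joined by the ring's double bond, and each of them bears a methoxy group. Their substituents are the same, so the difference between these two carbons lies in their ring neighbours. C1 is bonded to C5, a saturated carbon that bears one hydrogen and an acetoxy group, attached through its oxygen. C5 is the one stereocentre of the molecule. C9 is bonded to C3, the ketone carbon, whose oxygen stands outside the ring. C3 lies between C9 and C5, and it bears no other group.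

Now compare the two sides of the arrow, atom for atom. Both have the same atoms, and one molecule stands on each side, so reactant and product are isomers. C3-C5 breaks, and this is the one bond lost; the ring is gone with it, and no new bond forms between separate atoms. C3-C9 rises to a double bond. C3 keeps its double bond to oxygen, and the new unit is a ketene, with C3 at its centre and the methoxy group on C9 at its end. C9-C1 drops to a single bond. C1-C5 rises to a double bond, which makes C5 an alkene carbon bearing its hydrogen and the acetoxy group, and C1 an alkene carbon bearing its methoxy group.

Both barriers count from the minimum at the reactant end of the path, at B3LYP-D3(BJ)/def2-SVP, with geometries and harmonic frequencies of that level, as an ideal gas at 298.15 K and 1 atm; in this class one molecule passes through the saddle point. The Gibbs free energy of activation is the electronic barrier plus the changes in zero-point energy and thermal enthalpy, plus the entropy term, which is minus the temperature times the change in entropy. The barrier goes from 24.3 kcal/mol in electronic energy to 24.6 kcal/mol in free energy: by +0.3 kcal/mol. By itself the entropy term is +2.1 kcal/mol: on one molecule's way to the saddle point, translation and nearly all rotation stay as they were. 96 reactions counted for the class: a median correction of -1.4 kcal/mol, four in five between -2.0 kcal/mol and -1.0 kcal/mol; here it lies over that range. For a further reaction of the class: its electronic barrier less 1.4 kcal/mol, margin 0.6 kcal/mol: enough in at least four of five counted reactions. For this reaction the median correction gives 22.9 kcal/mol, the computed barrier 24.6 kcal/mol: a gap of 1.7 kcal/mol, outside the margin.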